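Question: how high is the barrier of the rearrangement `CC(C)O[C@H:7]([O:8][CH:6]=[CH2:9])[CH:1]=[CH2:3]>>CC(C)O/[CH:7]=[CH:1]\[CH2:3][CH2:9][CH:6]=[O:8]`, and what does that number depend on when it is quoted?

Read the reactant `CC(C)O[C@H:7]([O:8][CH:6]=[CH2:9])[CH:1]=[CH2:3]` as drawn. C7 carries two oxygen atoms, that of the isopropoxy group and O8, and it also carries the vinyl group made of C1 and C3. O8 leads on to a second vinyl group, C6 and C9. In the step C9-C3 forms and O8-C7 breaks. C6-O8 rises to a double bond, as does C7-C1, while C9-C6 drops to a single bond, and so does C1-C3. The reacting atoms form a ring of six atoms at the transition state, in a chair shape. The product `CC(C)O/C=C\CCC=O` is an aldehyde with an enol ether at its other end.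

The forecaster reasoned that cleavage at C7 would run ahead of bond formation, so that C7 would take on cationic character. It reasoned that the isopropoxy oxygen would stabilise this with its lone pair, and that two oxygens on one carbon would weaken the breaking bond already in the reactant. The barrier should therefore lie below that of the unsubstituted parent. For the reaction energy, the forecaster argued that trading a carbon-oxygen single bond and two carbon-carbon pi bonds for a carbonyl and a new carbon-carbon sigma bond would release energy. It thought that the new enol ether and the lost pairing of two oxygens on C7 would roughly cancel.

The convention comes next: barriers are counted from the reactant at its lowest located minimum; unless something else is named they are given in electronic energy, in the gas phase, at ωB97M-V/def2-TZVP//B3LYP-D3(BJ)/def2-SVP. For the saddle point the calculation finds a barrier of 29.7 kcal/mol in electronic energy above the reactant at its lowest located minimum at ωB97M-V/def2-TZVP//B3LYP-D3(BJ)/def2-SVP in the gas phase. The blind forecast of 25.0 kcal/mol for the barrier in electronic energy above the reactant at its lowest located minimum at ωB97M-V/def2-TZVP//B3LYP-D3(BJ)/def2-SVP in the gas phase was 4.7 kcal/mol too low. On the energy of the whole step: the blind forecast of -20.0 kcal/mol for the reaction energy in electronic energy between the separate, relaxed molecules of the two sides at ωB97M-V/def2-TZVP//B3LYP-D3(BJ)/def2-SVP in the gas phase was 4.8 kcal/mol too low.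

Now the kind of energy is changed, one correction at a time. With the vibrational ground level included, going from electronic energy to electronic energy with zero-point energy at B3LYP-D3(BJ)/def2-SVP in the gas phase moves the barrier, counted from the reactant at its lowest located minimum, by 0.9 kcal/mol, which counts as about the same. With thermal terms, going from electronic energy to enthalpy at B3LYP-D3(BJ)/def2-SVP in the gas phase lowers the barrier, counted from the reactant at its lowest located minimum, by 1.4 kcal/mol. The harmonic treatment yields a barrier of 30.3 kcal/mol in free energy (harmonic, 1 atm) above the reactant at its lowest located minimum at ωB97M-V/def2-TZVP//B3LYP-D3(BJ)/def2-SVP in the gas phase. With the low modes handled after Grimme, going from electronic energy to free energy (low modes after Grimme, 1 atm) at B3LYP-D3(BJ)/def2-SVP in the gas phase moves the barrier, counted from the reactant at its lowest located minimum, by 0.0 kcal/mol, which counts as about the same. The standard state of a free energy for dissolved species is a fixed reference concentration of every species, in place of the fixed reference pressure used for gases. At that concentration the result is a barrier of 30.3 kcal/mol in free energy (harmonic, 1 M) above the reactant at its lowest located minimum at ωB97M-V/def2-TZVP//B3LYP-D3(BJ)/def2-SVP in the gas phase.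

The starting point of the count remains. Counted along the path itself, the saddle point has a barrier of 29.7 kcal/mol in electronic energy above the minimum at the reactant end of the path at ωB97M-V/def2-TZVP//B3LYP-D3(BJ)/def2-SVP in the gas phase.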